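Faced with `COC(=O)[c:8]1c(=O)o[cH:2][cH:4][cH:7]1.C/[CH:3]=[CH:5]/Br>>COC(=O)[C@@:8]12C(=O)O[C@@H:2]([CH:4]=[CH:7]1)[C@H:5](Br)[C@H:3]2C`, the forecaster reasoned that the ring would be electron-poor, with the ester on C8 and the ring carbonyl beside it. The step drawn here, read from left to right, is a Diels-Alder reaction of a 2-pyrone with an alkene. Partner A is `COC(=O)[c:8]1[cH:7][cH:4][cH:2]oc1=O`, which bears C2, C4, C7 and C8, and partner B is `C/[CH:3]=[CH:5]/Br`, which bears C3 and C5. In the drawn structures C2 is bonded to the ring oxygen, C8 bears the ester group, C3 bears the methyl group and C5 bears the bromine. Two bonds form, C8-C3 and C2-C5. C3-C5 drops to a single bond, as do C8-C7 and C4-C2, and C7-C4 rises to a double bond.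

The forecaster judged the alkene modestly electron-rich because of its methyl and bromine. It reasoned that C2 would be the most electrophilic end of the ring and that C5 would be the end best able to respond. The forecaster expected a well advanced C2-C5 bond at the transition state. It expected C8-C3 to stay long, since a quaternary carbon would be forming there and the orbital coefficient should be smaller. The forecaster reasoned that loss of ring stabilization would raise the cost; it judged that the ester would offset this only partly. The forecaster reasoned that one bond would be fairly formed and the other barely begun; it concluded that the transition state would sit in the middle of the path.

The calculation locates a saddle point with a single imaginary frequency of 505i cm-1, and along the path the bonds change in one stage. The optimised structure has a C8-C3 distance of 2.31 Å at the transition state. The forecast of 2.50 Å for C8-C3 is 0.19 Å longer than the calculated value. The second forming bond appears with a C2-C5 distance of 2.12 Å. The forecast of 2.10 Å for C2-C5 is 0.02 Å shorter than the calculated value and counts as a hit. Along the reaction coordinate the motion is shared between the two contacts: of the stretching of the two forming bonds in the imaginary mode, C2-C5 makes up 66%. Next comes a C8-C3 distance of 1.58 Å at the product end of the path, beside a C2-C5 distance of 1.54 Å.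

How far have the bonds come at the saddle point? For this question, the charges are IAO charges and the bond orders are of Wiberg's kind, in the IAO basis, at B3LYP-D3(BJ)/def2-SVP. The forming bonds show a bond order of 0.33 for C8-C3 at the transition state and a bond order of 0.43 for C2-C5. In the ring the computed values are a bond order of 1.53 for C7-C4, a bond order of 1.30 for C8-C7 and a bond order of 1.30 for C4-C2, and the alkene carbons have a bond order of 1.43 for C3-C5. C8-C3 has made 36% of its change in bond order, and C2-C5 has made 44% of its change in bond order. On average the two forming bonds stand at 40% of their change in bond order. The blind forecast that the transition state would be central does not hold: this is an early transition state. Between the partners, partner A has taken up 0.07 e of charge at the transition state, and partner B has given up 0.07 e of charge at the transition state.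

The question of height remains. For the energies, energies are given in enthalpy at ωB97M-V/def2-TZVP//B3LYP-D3(BJ)/def2-SVP in the gas phase, unless something else is named, and a barrier is counted from the separated molecules. Reaching the saddle-point geometry has a price for each molecule: the electronic distortion energy of partner A at B3LYP-D3(BJ)/def2-SVP in the gas phase, 23.6 kcal/mol, is larger than that of partner B, 15.3 kcal/mol. Against this price stands an electronic interaction energy of -22.1 kcal/mol between the two distorted partners at the transition state at B3LYP-D3(BJ)/def2-SVP in the gas phase. Next comes a barrier of 16.9 kcal/mol in electronic energy above the separated molecules at B3LYP-D3(BJ)/def2-SVP in the gas phase. Across the whole step the calculation has a -28.6 kcal/mol reaction energy in enthalpy between the separate, relaxed molecules of the two sides at ωB97M-V/def2-TZVP//B3LYP-D3(BJ)/def2-SVP in the gas phase. The climb to the saddle point comes out as a barrier of 21.7 kcal/mol in enthalpy above the separated molecules at ωB97M-V/def2-TZVP//B3LYP-D3(BJ)/def2-SVP in the gas phase. The blind forecast of 25.0 kcal/mol for the barrier in enthalpy above the separated molecules at ωB97M-V/def2-TZVP//B3LYP-D3(BJ)/def2-SVP in the gas phase lies 3.3 kcal/mol over the calculated value.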